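`CO[C@@H:7]1[CH:8]=[C:1](C(C)C)[C:3]1=O`

A methoxy group and a hydrogen sit on C7, and C7 is a stereocentre as drawn. Its ring neighbours are the carbonyl carbon C3 and the alkene carbon C8, which carries a hydrogen. An isopropyl group sits on C1, the ring carbon between C8 and C3. C3 carries the carbonyl oxygen and has no other substituent. The reactant `CO[C@@H:7]1[CH:8]=[C:1](C(C)C)[C:3]1=O` is a ketone in a four-membered carbon ring, and that ring contains one carbon-carbon double bond. Going round the ring, the atoms run C7, C8, C1, C3 and back to C7, with the double bond between C8 and C1.

The reaction opens this ring: `CO[C@@H:7]1[CH:8]=[C:1](C(C)C)[C:3]1=O>>CO/[CH:7]=[CH:8]\[C:1](C(C)C)=[C:3]=O`. The ring bond C3-C7, which joins the carbonyl carbon to the carbon bearing the methoxy group, breaks. In the same step, C3-C1 rises to a double bond, C8-C7 rises to a double bond, and C1-C8 drops to a single bond. The atoms that were directly bonded across the ring, C3 and C7, become the two ends of the carbon chain C7, C8, C1, C3.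

The product `CO/[CH:7]=[CH:8]\[C:1](=[C:3]=O)C(C)C` is an open-chain ketene that also contains an enol ether unit. The methoxy group and the hydrogen remain on C7, which is an alkene carbon in the product, and C8 keeps its hydrogen. As drawn, the methoxy group and C1 stand cis across the alkene. The isopropyl group remains on C1, which is now the substituted carbon of the ketene unit. C3 keeps the oxygen and forms the central carbon of that unit, with C1 on one side and the oxygen on the other.

This reaction's class has a card, which rests on 35 reactions of our own computing; each is, as drawn, an electrocyclic ring opening of a cyclobutenone to a vinylketene, and has a path that joins its two ends; all of them lie outside the larger kinds of reactant in this class, and have an alkyl group as their varied group. Energies are electronic energies at ωB97M-V/def2-TZVP//B3LYP-D3(BJ)/def2-SVP in the gas phase; a barrier counts from the minimum at the reactant end of the path. On the card the middle eight tenths of the barriers run from 25.5 kcal/mol to 37.3 kcal/mol, around a median of 31.8 kcal/mol. How far such an estimate carries, the members show: left out in turn and given the median of the others, they are missed by 3.9 kcal/mol on the mean; for 34% of them the estimate lies within two kcal/mol. This reaction's own estimate, made without it, is 31.6 kcal/mol. The barrier from the calculation itself is 38.5 kcal/mol. This barrier lies over the upper end of the span in which eight of ten of the card's barriers lie. The estimate is 6.9 kcal/mol too low; this miss is larger than the card's mean error, 3.9 kcal/mol. At the saddle point, for C3-C7 eight of ten of the card's reactions have 2.10 Å to 2.17 Å, the card estimates 2.12 Å, and the calculation gives 2.14 Å. Judged by how far the bond changes have come, the transition state is central.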